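`C[C@H:2](Oc1ccccc1)/[CH:8]=[CH:5]\[CH:3]=[CH2:9]`

A: Start with C2 in `[CH2:9]=[CH:3]/[CH:5]=[CH:8]\[C@H:2](C)Oc1ccccc1`. It carries a methyl group, a phenoxy group, the hydrogen H2 and a chain that runs through C8, C5 and C3 to C9. C8 and C5 share a double bond, C5-C3 is drawn single, and C3 and C9 share a double bond, with C9 as a methylene end.

B: Which bonds have to change?

A: H2-C2 breaks and H2-C9 forms. C2-C8 rises to a double bond, C8-C5 drops to a single bond, C5-C3 rises to a double bond, and C3-C9 drops to a single bond. Written out with labels, the step is `C[C@H:2](Oc1ccccc1)/[CH:8]=[CH:5]\[CH:3]=[CH2:9]>>C/[C:2](Oc1ccccc1)=[CH:8]/[CH:5]=[CH:3]\[CH3:9]`.

B: Where is the fork, then, if the list of bonds is the same on both paths?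

A: In the product. The ZZ-alkenes path ends in `[CH3:9]/[CH:3]=[CH:5]\[CH:8]=[C:2](\C)Oc1ccccc1`, with the phenoxy group on C2 cis to C5 across C2-C8. The EZ-alkenes path ends in `[CH3:9]/[CH:3]=[CH:5]\[CH:8]=[C:2](/C)Oc1ccccc1`, with the methyl group on C2 cis to C5 across C2-C8.

B: What would one expect from the structures alone?

A: The forecaster reasoned that the electronics would be identical on the two paths. It thought that the choice would come down to the arrangement at C2 in the cyclic array. The forecaster pictured one group at C2 sitting outward and the other sitting inward over the ring, close to C5 and, mistakenly, to its hydrogen, which in fact points away from the ring while the inward group faces the C9 end. It reasoned that the inward group would end up cis to the chain. That would put the oxygen inward on the ZZ-alkenes path and the methyl inward on the EZ-alkenes path.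

B: And which inward group did it favour?

A: The forecaster judged that an oxygen bearing a flat aryl ring would take up less room near the ring than a methyl. It argued, from its mistaken picture of the hydrogen on C5, that the methyl would push hard against C5 and its hydrogen when tucked inside. The forecaster expected that the ZZ-alkenes path would have the lower barrier and that the margin would be modest since neither group was large. What follows is electronic energy at ωB97M-V/def2-TZVP on geometries from B3LYP-D3(BJ)/def2-SVP in the gas phase wherever nothing else is named, with each barrier counted from the reactant at its lowest located minimum. The blind forecast that the ZZ-alkenes path would have the lower barrier does not hold: the barrier in electronic energy above the reactant at its lowest located minimum at ωB97M-V/def2-TZVP//B3LYP-D3(BJ)/def2-SVP in the gas phase on the EZ-alkenes path, 37.3 kcal/mol, is lower than that on the ZZ-alkenes path, 40.7 kcal/mol. On the margin between the two paths, the blind forecast of 1.5 kcal/mol for the gap by which the ZZ-alkenes path would lie below the other, both barriers taken in electronic energy above the reactant at its lowest located minimum at ωB97M-V/def2-TZVP//B3LYP-D3(BJ)/def2-SVP in the gas phase, came out 4.9 kcal/mol too large.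

B: Where does that leave the two paths?

A: The EZ-alkenes path is favoured over the ZZ-alkenes path, of the paths computed. In the calculation, the barrier in electronic energy above the reactant at its lowest located minimum at ωB97M-V/def2-TZVP//B3LYP-D3(BJ)/def2-SVP in the gas phase of the EZ-alkenes path lies 3.4 kcal/mol below that of the ZZ-alkenes path.

B: What about the step as a whole, from reactant to each product?

A: For the overall change, the reaction energy in electronic energy between the separate, relaxed molecules of the two sides at ωB97M-V/def2-TZVP//B3LYP-D3(BJ)/def2-SVP in the gas phase on the ZZ-alkenes path, -5.0 kcal/mol, and that on the EZ-alkenes path, -4.5 kcal/mol, are about the same.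

B: Now the transition states. How far have the changing bonds come on each path?

A: By bond order is meant the Wiberg bond order in the IAO basis, by charge the IAO charge, at B3LYP-D3(BJ)/def2-SVP. Setting the two saddle points side by side, the two paths are about the same in the share of its change in bond order that H2-C9 has made, the share of its change in bond order that H2-C2 has made, the charge on H2, the charge on C2 and the charge on C9, all at the transition state.

B: Where does each saddle point stand between reactant and product?

A: The transition state is central in both paths.

B: And how is H2 shared between C2 and C9 on each path?

A: H2-C2 and H2-C9 are about equally far along at the ZZ-alkenes transition state, and at the EZ-alkenes transition state, H2-C2 and H2-C9 are about equally far along.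

B: One last look: what are the barriers from the method that supplied the geometries?

A: For that method, the barrier in electronic energy above the reactant at its lowest located minimum at B3LYP-D3(BJ)/def2-SVP in the gas phase on the ZZ-alkenes path, 35.9 kcal/mol, is higher than that on the EZ-alkenes path, 33.1 kcal/mol.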